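Start with what sits on and next to the reacting atoms, and read it straight off the structures: `CCO[C:7]1=[C:5](OC)[CH2:6][S:8](=O)(=O)[CH2:2]1>>CCO[C:7]([C:5](OC)=[CH2:6])=[CH2:2].O=[S:8]=O`. The step drawn here, read from left to right, is a cheletropic loss of sulfur dioxide from a 3-sulfolene to a diene.

What do you see at sulfur? S8 carries two oxygens, each doubly bonded as drawn, and its two other bonds run to the methylene carbons C6 and C2. What do those two carbons bear? Two hydrogens each, beside their two ring neighbours. Next to them stand C5 and C7, joined by the ring double bond. C5 carries a methoxy group and C7 carries an ethoxy group, each attached through its oxygen. The two carbons of the double bond therefore hold different groups, and the two halves of the ring differ as drawn: C6 stands beside the methoxy carbon, C2 beside the ethoxy carbon. How large is the ring? Count C7, C5, C6, S8 and C2: five atoms, one sulfur and four carbons.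

Now, which bonds change? Two bonds break, C6-S8 and C2-S8, and both belong to the same sulfur atom. C6-C5 rises to a double bond. C7-C2 rises to a double bond. C5-C7 drops to a single bond. What about the groups around them? The methoxy and ethoxy groups keep their carbon-oxygen bonds on both sides of the arrow, and C6 and C2 show the same count of hydrogens on both sides.

What is new in the product? The ring is gone, and the open chain of C6, C5, C7 and C2 has a methylene end on each side. S8 now stands apart from all carbon, bearing its two oxygens as sulfur dioxide.

Both barriers count from the reactant at its lowest located minimum, at B3LYP-D3(BJ)/def2-SVP, with geometries and harmonic frequencies of that level, as an ideal gas at 298.15 K and 1 atm; in this class one molecule passes through the saddle point. A Gibbs free energy of activation adds to the electronic barrier the changes in zero-point energy, thermal enthalpy and, times minus the temperature, entropy. This reaction's barrier: 16.9 kcal/mol in electronic energy, 15.6 kcal/mol in free energy; the correction is -1.3 kcal/mol. Over 488 counted reactions of the class: a median of -2.6 kcal/mol, -3.3 kcal/mol to -1.8 kcal/mol for four in five; here it lies over that range. Among these reactions a correction of -2.6 kcal/mol brought the electronic barrier to the one in free energy, within a margin of 0.8 kcal/mol, in at least four cases in five. For this reaction the median correction gives 14.3 kcal/mol, the computed barrier 15.6 kcal/mol: a gap of 1.3 kcal/mol, outside the margin. With the geometries unchanged, a better level, ωB97M-V/def2-TZVP, gives this step an electronic barrier of 32.6 kcal/mol.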